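Start with what the drawings alone can tell. Both reactions begin from the same ketene, `CC(=O)C=C=O`, and differ in the aldehyde it meets: `O=CC1OCCO1` in one case, `N#Cc1cccc(C=O)c1` in the other. Drawn with labels, the first reaction is `C[C:6](=[O:3])[CH:1]=[C:5]=[O:4].C1COC([CH:2]=[O:10])O1>>C[C:6]1=[CH:1][C:5](=[O:4])[O:10][C@@H:2](C2OCCO2)[O:3]1` and the second is `C[C:6](=[O:3])[CH:1]=[C:5]=[O:4].N#Cc1cccc([CH:2]=[O:10])c1>>C[C:6]1=[CH:1][C:5](=[O:4])[O:10][C@H:2](c2cccc(C#N)c2)[O:3]1`. In the ketene, C6 carries the methyl group and O3, C1 carries one hydrogen, and C5 is the ketene carbon bearing O4. In each aldehyde, C2 carries O10, one hydrogen and the group that varies.

Which bonds must change? O3-C2 forms, and C5-O10 forms. C2-O10 drops to a single bond, O3-C6 drops to a single bond, C1-C5 drops to a single bond, and C6-C1 rises to a double bond. The varied group therefore sits directly on an atom that gains a bond, and it is one atom away from O10.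

What might that one change do? Before any number, the structures allow only an expectation. The forecaster reasoned that the carbonyl of the 1,3-dioxolan-2-yl member would be unconjugated, so nothing would have to be given up on the way to a tetrahedral C2. It expected the aryl aldehyde of the 3-cyanophenyl member to lose its conjugation on that same way. The forecaster thought that the cyano group would make O10 a weaker nucleophile toward C5. The forecaster concluded that the 1,3-dioxolan-2-yl member would have the lower barrier, and it judged what the gap would be.

Energies are given in electronic energy at ωB97M-V/def2-TZVP//B3LYP-D3(BJ)/def2-SVP in the gas phase, unless something else is named, and a barrier is counted from the separated molecules. The blind forecast that the 1,3-dioxolan-2-yl member would have the lower barrier holds: the barrier in electronic energy above the separated molecules at ωB97M-V/def2-TZVP//B3LYP-D3(BJ)/def2-SVP in the gas phase for the 1,3-dioxolan-2-yl member, 1.8 kcal/mol, is lower than that for the 3-cyanophenyl member, 3.6 kcal/mol. On the width of the gap, the blind forecast of 2.0 kcal/mol for the gap by which the 1,3-dioxolan-2-yl member would lie below the other, both barriers taken in electronic energy above the separated molecules at ωB97M-V/def2-TZVP//B3LYP-D3(BJ)/def2-SVP in the gas phase, came out 0.2 kcal/mol too large, which counts as a hit.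

What does the change at C2 do, then, from one member to the other? In the calculation, the barrier in electronic energy above the separated molecules at ωB97M-V/def2-TZVP//B3LYP-D3(BJ)/def2-SVP in the gas phase of the 1,3-dioxolan-2-yl member lies 1.8 kcal/mol below that of the 3-cyanophenyl member.

That number alone leaves open what the two transition states look like. Each new bond now needs looking at, and the bond orders are of Wiberg's kind, in the IAO basis, at B3LYP-D3(BJ)/def2-SVP. The group stands on C2, and the new bond at C2 is O3-C2. What is known about that bond, and about how evenly the two new bonds form? The two members are about the same in the share of its change in bond order that O3-C2 has made and the synchronicity, all at the transition state.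

The other new bond reaches O10, the oxygen on C2. What does the calculation find there? The share of its change in bond order that C5-O10 has made at the transition state of the 1,3-dioxolan-2-yl member, 19%, is smaller than that at the transition state of the 3-cyanophenyl member, 25%.

And the two new bonds as a pair? On average the two forming bonds stand at 16% of their change in bond order at the transition state of the 1,3-dioxolan-2-yl member, while on average the two forming bonds stand at 21% of their change in bond order at the transition state of the 3-cyanophenyl member.

Where does that place each saddle point on its path? The transition state is early in both members.

Where does each step end? The reaction energy in electronic energy between the separate, relaxed molecules of the two sides at ωB97M-V/def2-TZVP//B3LYP-D3(BJ)/def2-SVP in the gas phase for the 3-cyanophenyl member, -28.7 kcal/mol, is higher than that for the 1,3-dioxolan-2-yl member, -36.0 kcal/mol.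

One check remains: what do the same structures give at the level used for the geometries? The barrier in electronic energy above the separated molecules at B3LYP-D3(BJ)/def2-SVP in the gas phase for the 3-cyanophenyl member, -2.0 kcal/mol, is higher than that for the 1,3-dioxolan-2-yl member, -4.3 kcal/mol.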